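How near can somebody come to the step `C[Si](C)(C)C[C:5]1=[CH:2][N:6](C)[C:4](=[O:7])[C:1]1=O>>C[Si](C)(C)C[C:5](/[CH:2]=[N:6]/C)=[C:1]=O.[C-:4]#[O+:7]` from its structures alone?

Let us go through it slowly, beginning with what the forecaster had in hand. The forecaster could see the structures, the bonds that change, the level and the medium, but it could see no number of the calculation. You can read the same drawing yourself, so try it with me. The reactant is a five-membered ring. Going round it, we meet N6, C2, C5, C1 and C4, and then N6 again. C4 and C1 each carry a carbonyl oxygen, with O7 on C4. C5 and C2 share the double bond of the ring. N6 bears a methyl group, and C5 bears the trimethylsilylmethyl group. Two bonds break, N6-C4 and C4-C1, so C4 leaves the ring with O7 as carbon monoxide. In the open chain that remains, N6-C2 rises to a double bond, C5-C2 drops to a single bond, and C1-C5 rises to a double bond, while in the carbon monoxide C4-O7 rises to a triple bond.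

The step drawn here, read from left to right, is a loss of carbon monoxide from a pyrrole-2,3-dione to an imidoylketene.

Now follow the reasoning of the forecaster, which came before any number. The forecaster reasoned that C4-C1 joins two carbonyl carbons, so it expected that bond to stretch far at the transition state. The forecaster judged that N6-C4 has amide character, and it expected the nitrogen lone pair to keep that bond only moderately stretched. The forecaster argued that conjugation between imine and ketene in the product would help the barrier a little, and it expected the silyl group to give some help as well. The forecaster concluded that a transition state with C4-C1 well broken and the amide bond partly loosened would be central.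

With that in mind, we can turn to the calculation, one item at a time. Along the path the bonds change in one stage. The saddle point between the two ends carries a single imaginary frequency of 196i cm-1.

Take the bond to nitrogen. The ring starts with N6-C4 at 1.39 Å at the reactant end of the path and reaches N6-C4 at 2.14 Å at the transition state. The forecast of 1.75 Å for N6-C4 came out 0.39 Å too short.

Now look at the bond between the two carbonyl carbons. The optimised structures have C4-C1 at 1.57 Å at the reactant end of the path and C4-C1 at 2.21 Å at the transition state. The forecast of 2.15 Å for C4-C1 came out 0.06 Å too short, which counts as a hit.

The motion over the saddle point tells us something too: of the stretching of the two breaking bonds in the imaginary mode, N6-C4 makes up 41%.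

Lengths are only one way of looking at a bond, so we also ask about bond orders and charges. The charges are IAO charges and the bond orders are of Wiberg's kind, in the IAO basis, at B3LYP-D3(BJ)/def2-SVP. For the two bonds to the departing carbon, the bond order of N6-C4 at the transition state, 0.28, and that of C4-C1, 0.27, are about the same. The carbon monoxide unit shows a bond order of 2.35 for C4-O7 at the transition state. The chain left behind shows a bond order of 1.73 for N6-C2, a bond order of 1.48 for C1-C5 and a bond order of 1.17 for C5-C2. On the departing carbon, the path starts from C4 with a charge of 0.37 e at the reactant end of the path and arrives at C4 with a charge of 0.20 e at the transition state. On the nitrogen, it starts from N6 with a charge of -0.16 e at the reactant end of the path and arrives at N6 with a charge of -0.24 e at the transition state.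

How far along the path does the saddle point stand? N6-C4 stands at 77% of its change in bond order, and C4-C1 stands at 69% of its change in bond order. On average the two breaking bonds stand at 73% of their change in bond order, with a synchronicity of 0.94 at the transition state. The blind forecast that the transition state would be central does not hold: the transition state is late.

That leaves the energy. Energies are given in electronic energy at ωB97M-V/def2-TZVP//B3LYP-D3(BJ)/def2-SVP in the gas phase, unless something else is named, and a barrier is counted from the minimum at the reactant end of the path. The two ends of the step are separated by a reaction energy of 29.7 kcal/mol in electronic energy between the minima at the two ends of the path at ωB97M-V/def2-TZVP//B3LYP-D3(BJ)/def2-SVP in the gas phase. The climb comes out as a barrier of 45.8 kcal/mol in electronic energy above the minimum at the reactant end of the path at ωB97M-V/def2-TZVP//B3LYP-D3(BJ)/def2-SVP in the gas phase. The blind forecast of 38.0 kcal/mol for the barrier in electronic energy above the minimum at the reactant end of the path at ωB97M-V/def2-TZVP//B3LYP-D3(BJ)/def2-SVP in the gas phase came out 7.8 kcal/mol too low.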